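Question: which bonds change in `C[Si](C)(C)[C:1]1=[CH:9][C@H:4]2[CH:8]=[CH:7][C@@H:3]1[CH2:2][CH2:10]2>>C[Si](C)(C)[c:1]1[cH:9][cH:4][cH:8][cH:7][cH:3]1.[CH2:2]=[CH2:10]`, and what barrier does this step have?

As drawn, from left to right, this step is a retro-Diels-Alder loss of an alkene from a bicyclooctadiene to an arene.

C4-C10 and C3-C2 are the two bonds that break, and every other change lies between atoms already bonded in the reactant. The reactant has three bridges between the bridgehead carbons C3 and C4, and each bridgehead carries one hydrogen. One bridge is the double bond C9-C1, where C1 carries the trimethylsilyl group and C9 carries a hydrogen. Another bridge is the double bond C7-C8, with one hydrogen on each carbon. The remaining bridge is the saturated pair C2-C10, two methylene groups joined by a single bond. Any two bridges close a six-membered ring through C3 and C4, so the skeleton holds three such rings. C1 is bonded directly to C3, and C9 is bonded directly to C4, so the trimethylsilyl group stands next to the bridgehead C3.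

Breaking C4-C10 and C3-C2 severs the saturated bridge from both bridgeheads, and C2-C10 rises to a double bond. C4-C9, C4-C8, C1-C3 and C3-C7 gain double-bond character. C9-C1 and C7-C8 give up double-bond character. The carbon-silicon bond at C1 and the three methyl groups on silicon stay as drawn. What is new in the products is a six-membered arene ring that holds the trimethylsilyl group on C1 and one hydrogen on each of its other five carbons, beside an ethene molecule with two hydrogens on each of C2 and C10.

Both barriers count from the reactant at its lowest located minimum, at B3LYP-D3(BJ)/def2-SVP in the gas phase, with geometries and harmonic frequencies of that level; in this class one molecule passes through the saddle point. Zero-point energy is what a molecule's vibrations keep at absolute zero; a barrier takes in its change from starting point to saddle point. 29.7 kcal/mol in electronic energy, 27.0 kcal/mol with zero-point energy: a correction of -2.7 kcal/mol. Four in five of 113 counted reactions of the class show a correction from -3.0 kcal/mol to -2.5 kcal/mol, median -2.7 kcal/mol. Among these reactions a correction of -2.7 kcal/mol brought the electronic barrier to the one with zero-point energy, within a margin of 0.3 kcal/mol, in at least four cases in five. Here: 27.0 kcal/mol with the median correction, 27.0 kcal/mol by the calculation: 0.0 kcal/mol apart, inside the margin.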